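Here is the molecule: `[cH:7]1ccc[c:4]([Cl:1])[c:5]1-[c:6]1[c:2](cc(c[cH:9]1)N1CCOc2ncnc(N)c2C1=O)[F:3]`. Start at the amino group on the pyrimidine ring, then step across the edge that ring shares with a seven-membered ring. That second ring holds a ring oxygen, a pair of methylene carbons, a lactam nitrogen and the carbonyl that returns to the pyrimidine. The lactam nitrogen carries a benzene ring, and directly opposite the nitrogen on that ring sits C6. Both geometries and energies stem from OrbMol v2, which is a neural network potential. From C6 the path crosses to C5 of a chlorinated benzene ring, and C5-C6 is the link to watch. No bond forms or breaks: this is a turn around the bond between two aromatic rings, through the flat form. Around C5-C6, C7 bears a hydrogen, C4 bears a chlorine, C9 bears a hydrogen and C2 bears a fluorine. In the flat form C4 lines up with C9, and C7 with C2.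

The forecaster set the lactam end aside at once, judging it too remote to act through anything beyond weak electronics. In the flat form it saw the chlorine on C4 pressed against H9, and the fluorine on C2 facing H7, and it judged this the better flat arrangement, since the halogens stayed on opposite sides and never met. The chlorine contact looked severe, enough to open bond angles and bend the bonds leaving the rings. The fluorine contact looked mild, as fluorine is small and its contact with hydrogen seemed slightly attractive. It then built the barrier in parts: a plain biaryl as the base, a large step for the ortho chlorine, and a further step for the fluorine, partly offset by regained conjugation. For the start, it pictured the rings turned well away from each other to relieve the chlorine contact while keeping some conjugation.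

Now the calculation. The scale is gas-phase electronic energy, from the starting minimum. The passage costs an 11.2 kcal/mol barrier. A single initial conformer lies behind the barrier. The end lies at 0.3 kcal/mol against the start, which counts as level. At the start the twist about C5-C6 is about 60°, at the transition state 0°, at the end about 60°. The torsion angle C4-C5-C6-C2 is 180° at the transition state. Next, read each edge of the crossing in turn. On the edge where C4 faces C9, the closest contact at the saddle point is Cl1···H9 at 2.23 Å. Where C7 passes C2, the nearest approach is H7···F3 at 1.91 Å. Then look at the link itself and the angle beside it. At the transition state C5-C6 is 1.51 Å; it is 1.48 Å at the start and 1.48 Å at the end. The angle C4-C5-C6 is 122° at the start, 127° at the saddle point and 123° at the end. The potential imitates ωB97M-V in def2-TZVPD. Here is the score for the forecast. The forecast of 8.0 kcal/mol for the barrier lay 3.2 kcal/mol too low. The forecast of 59° for the twist at the start was about 1° too narrow. Only this passage was computed, not the one that brings C4 past C2.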